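The bonds to be made in `COC(OC)[C:8](=[C:2]=[O:4])[C:3](C)=[O:1].CO[C:5]#[CH:9]>>COC(OC)[c:8]1[c:2](=[O:4])[cH:9][c:5](OC)[o:1][c:3]1C` are O1-C5 and C2-C9, and no bond breaks outright. Each of the two new bonds runs from an atom of the first molecule to one end of the second.

Take the first molecule, `COC(OC)[C:8](=[C:2]=[O:4])[C:3](C)=[O:1]`. C8 is the substituted end of a ketene unit: it is double-bonded to C2, and C2 is double-bonded to O4, so C2 has just two neighbours. C8 also carries a dimethoxymethyl group and an acetyl group, whose carbonyl is C3 and O1.

The partner, `CO[C:5]#[CH:9]`, is a terminal alkyne. C5 carries the methoxy group and C9 carries the hydrogen. The acetyl oxygen O1 therefore joins the methoxy-bearing C5, and the ketene carbon C2 joins the hydrogen-bearing C9. Walking round from O1 gives C3, C8, C2, C9, C5 and back to O1, so a ring closes.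

The acylketene contributes four ring atoms to the product and the alkyne contributes two, which makes the six-membered ring of `COc1cc(=O)c(C(OC)OC)c(C)o1`.

Within that ring the drawn bonds are redistributed. O1-C3 drops to a single bond. C8-C2 drops to a single bond. C3-C8 rises to a double bond, and C5-C9 goes from triple to double. The substituents stay where they were: the methyl group on C3, the dimethoxymethyl group on C8, the methoxy group on C5 and the hydrogen on C9. O4 ends as the carbonyl oxygen on C2.

How high is the barrier to this reorganisation?

Energies are electronic, at B3LYP-D3(BJ)/def2-SVP; the barrier is counted from the complex of the two partners; each number in a solvent rests on single points at the gas-phase geometries and is set against the gas phase; 0.5 kcal/mol or less counts as about the same.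

The calculation assigns this step a barrier of 15.5 kcal/mol in the gas phase.

The conductor-like model lowers the barrier by 0.8 kcal/mol in acetonitrile and lowers it by 0.4 kcal/mol in toluene: the second counts as about the same as in the gas phase.

SMD lowers the barrier by 0.4 kcal/mol in acetonitrile and lowers it by 0.2 kcal/mol in toluene: both count as about the same as in the gas phase.

Which of the two continuum models is used, the conductor-like one or SMD, moves the barrier by no more than 0.5 kcal/mol for either solvent.

The charges are IAO charges.

As drawn, the labelled atoms are the acetyl atoms O1 and C3, the ketene atoms C8, C2 and O4, and the alkyne carbons C5 and C9, and at them O1-C5 and C2-C9 form, C3-C8 rises to a double bond, O1-C3 drops to a single bond, C8-C2 drops to a single bond, and C5-C9 goes from triple to double.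

The labelled atoms bear about as much charge, whatever its sign, at the transition state as at the reactant end of the path.

Of every 100 steps computed alike whose labelled atoms bear about as much charge, signs aside, at the transition state, acetonitrile in the conductor-like model lowers the barrier in 46, leaves it about the same in 36 and raises it in 18: this step is one of the 46 with the lower barrier; in SMD acetonitrile leaves this step's barrier about the same.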